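Look at what sits around the reacting atoms in `[H]/N=[CH:3]\[C:2](=O)[NH2:9]>>O=[C:2]=[NH:9].N=[CH2:3]`: C2 is the carbonyl carbon of a primary amide, with its oxygen on a double bond and N9 as the amide nitrogen, and its neighbour C3 is an imine carbon that bears one hydrogen and a double bond to an imine nitrogen, which bears one hydrogen of its own. Steps of two public data sets, computed anew, with the same pattern of forming, breaking and order-changing bonds between the same elements make up its class. The reactant `[H]/N=[CH:3]\[C:2]([NH2:9])=O` has five heavy atoms and no ring: C3 and its imine nitrogen stand at one end of the chain, N9 at the other, and C2 with its oxygen between them. Every other valence is filled by hydrogen, and no atom carries a formal charge on either side of the arrow. N9 bears two hydrogens, and one of them, H9, is the atom that changes its partner. It starts on N9 and ends on C3, two bonds away along the chain. N9-H9 breaks and C3-H9 forms. C2-C3 breaks as well, and this is the one carbon-carbon bond in the molecule, so one molecule gives two. C2-N9 rises to a double bond. At the saddle point, C2, C3, N9 and H9 form a ring of four atoms. What is new on one side is isocyanic acid `[NH:9]=[C:2]=O`, where C2 bears two double bonds, one to oxygen and one to N9, and N9 bears a single hydrogen. What is new on the other side is methanimine `[CH2:3]=N`, where C3 bears two hydrogens, the former H9 among them. Electronic energies in the gas phase, barriers from the minimum at the reactant end of the path; both levels on geometries from B3LYP-D3(BJ)/def2-SVP. This step's barrier reads 84.1 kcal/mol at M06-2X/def2-TZVP and 83.9 kcal/mol at ωB97M-V/def2-TZVP, a move by -0.2 kcal/mol. For that change the class's median is -0.5 kcal/mol over 175 steps computed alike; eight of ten lie between -2.0 kcal/mol and +0.7 kcal/mol; this step lies inside that span. The class's median move, -0.5 kcal/mol, is small: what counts on a next step of this class computed alike is the allowance: the barrier at M06-2X/def2-TZVP with the median added came within 1.5 kcal/mol of the barrier at ωB97M-V/def2-TZVP in eight of ten or more of these steps. On this step itself 84.1 kcal/mol with the median added gives 83.6 kcal/mol, 0.3 kcal/mol from the 83.9 kcal/mol at ωB97M-V/def2-TZVP: within that allowance; with nothing added the two barriers lie 0.2 kcal/mol apart; this step is one of the 175 steps counted.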